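Begin at the reactant end of the path, before any bond has started to change. Look at the whole step as drawn: `COC(OC)/[C:9]([CH:5]=[CH2:3])=[CH:8]/[C:1](C)=[C:4]=O>>COC(OC)[C:9]1=[CH:5][CH2:3][C:4](=O)[C:1](C)=[CH:8]1`. The step drawn here, read from left to right, is a six-electron ring closure of a dienylketene to a cyclohexa-2,4-dienone.

What do you have on the left? An open chain, with no ring anywhere in it. Walk along it from the methylene end. C3 is that end, a terminal carbon with two hydrogens, doubly bonded to C5. C5 carries one hydrogen and is singly bonded to C9. C9 has no hydrogen; it carries the dimethoxymethyl group and is doubly bonded to C8. C8 carries one hydrogen and is singly bonded to C1. C1 carries a methyl group and is doubly bonded to C4. C4 is the ketene carbon, with its oxygen doubly bonded to it.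

And on the right? A six-membered ring, made up of C9, C5, C3, C4, C1 and C8. Every group has stayed on its atom. The methyl group is still on C1, the dimethoxymethyl group is still on C9, and the oxygen is still on C4, which is now a ketone carbon inside the ring. C3 is now a ring methylene between C5 and C4.

Which bonds have to change to get you from one to the other? One bond forms: C4-C3, between the ketene carbon and the methylene end of the chain, and it closes the ring. Does any bond break? None does. The other changes are changes of order along the chain. C1-C8 rises to a double bond, and so does C9-C5. C4-C1 drops to a single bond. C8-C9 drops to a single bond. C5-C3 drops to a single bond. That makes six bonds in all, one new and five changing order.

What stands at the atoms involved? The two ends of the new bond, C3 and C4, carry no substituent beyond their hydrogens and their oxygen. The methyl group sits on C1, right next to C4. The dimethoxymethyl group sits on C9, in the middle of the chain. C5 and C8 carry one hydrogen each.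

So where along the path from the open chain to the ring does the saddle point lie?

At B3LYP-D3(BJ)/def2-SVP in the gas phase: electronic energies, counted from the minimum at the reactant end of the path; a bond's progress is the share made of its change in Wiberg bond order between the path's two ends. The step has a barrier of 6.2 kcal/mol and a reaction energy of -33.2 kcal/mol. The saddle point in numbers: C4-C3 2.24 Å (bond order 0.26). There the forming bond has come 25% of its way; in its class, 138 steps computed alike, the median is 27% and eight of ten lie between 25% and 29%: this step lies at the lower edge of that span, within a point of its end. These steps split at their median reaction energy, -29.2 kcal/mol: the more downhill half has its saddle points at a median of 25%, the other half at 28%: in this class the bonds have come less far at the saddle points of the more downhill steps; this step is of the more downhill half. Three classes computed alike, in the order of their median reaction energies, each with that median and with the median of how far the bonds have come at its saddle points: 342 steps of the kind an intramolecular Diels-Alder reaction: -36.4 kcal/mol, 35%; this step's own class, 138 steps: -29.2 kcal/mol, 27%; 142 steps of the kind a 1,3-borotropic shift of an allylboron compound: +4.5 kcal/mol, 54%. Within 2 points of the median of this step's class: there lie eight of ten or more of its steps, and so much a next step of the class has to allow for; less far the more downhill that next step is.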